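Let us start from what is drawn on the board, `Cl/[CH:3]=[CH:6]/COC/[CH:7]=[CH:9]/[CH:4]=[CH2:2]`. C3 carries the chlorine and is double-bonded to C6. C6 is joined through a methylene, the ether oxygen and a second methylene to C7. C7, C9, C4 and C2 make up the butadiene end, and C2 is the terminal methylene carbon. On the way to `Cl[C@H:3]1[CH2:2][CH:4]=[CH:9][C@@H:7]2COC[C@@H:6]21` two bonds form. C2-C3 forms, and C7-C6 forms. C4-C9 rises to a double bond, while C2-C4, C9-C7 and C3-C6 each drop to a single bond. The product as drawn has a six-membered carbocycle fused to a five-membered ether ring, and the path we follow is the one with the cis shape.

How high should the climb be? The forecaster reasoned that chlorine activates the alkene only weakly and that the diene carries no activation at all. It reasoned that the tether would help by preorganising the two ends, and that closing the fused ether ring should cost something back. For the energy of reaction, the forecaster argued that trading two pi bonds for two sigma bonds should release a great deal of energy.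

Here is our convention for the energies: barriers are counted from the reactant at its lowest located minimum; unless something else is named they are given in electronic energy, in the gas phase, at ωB97M-V/def2-TZVP//B3LYP-D3(BJ)/def2-SVP. For the saddle point we then write down a barrier of 28.3 kcal/mol in electronic energy above the reactant at its lowest located minimum at ωB97M-V/def2-TZVP//B3LYP-D3(BJ)/def2-SVP in the gas phase. On that height, the blind forecast of 24.0 kcal/mol for the barrier in electronic energy above the reactant at its lowest located minimum at ωB97M-V/def2-TZVP//B3LYP-D3(BJ)/def2-SVP in the gas phase came out 4.3 kcal/mol too low. The other side of the profile is a reaction energy of -43.0 kcal/mol in electronic energy between the separate, relaxed molecules of the two sides at ωB97M-V/def2-TZVP//B3LYP-D3(BJ)/def2-SVP in the gas phase. The blind forecast of -38.0 kcal/mol for the reaction energy in electronic energy between the separate, relaxed molecules of the two sides at ωB97M-V/def2-TZVP//B3LYP-D3(BJ)/def2-SVP in the gas phase came out 5.0 kcal/mol too high.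

Now we walk through the kinds of energy for the same saddle point. With the vibrational ground state included, going from electronic energy to electronic energy with zero-point energy at B3LYP-D3(BJ)/def2-SVP in the gas phase moves the barrier, counted from the reactant at its lowest located minimum, by 0.7 kcal/mol, which counts as about the same. Next, going from electronic energy to enthalpy at B3LYP-D3(BJ)/def2-SVP in the gas phase moves the barrier, counted from the reactant at its lowest located minimum, by 0.6 kcal/mol, which counts as about the same. With the harmonic entropy in, we have a barrier of 32.0 kcal/mol in free energy (harmonic, 1 atm) above the reactant at its lowest located minimum at ωB97M-V/def2-TZVP//B3LYP-D3(BJ)/def2-SVP in the gas phase. The treatment after Grimme lets the entropy of each vibration lie between that of a harmonic oscillator and that of a free rotor, closer to the rotor the softer the vibration, while zero-point energy and enthalpy stay harmonic. With it, and at the other standard state, the board shows a barrier of 31.1 kcal/mol in free energy (low modes after Grimme, 1 M) above the reactant at its lowest located minimum at ωB97M-V/def2-TZVP//B3LYP-D3(BJ)/def2-SVP in the gas phase.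

Then we keep the geometries and change the level: on the geometries optimised at B3LYP-D3(BJ)/def2-SVP, the saddle point's and those of the minima on both sides, the barrier in electronic energy above the reactant at its lowest located minimum in the gas phase comes to 23.8 kcal/mol at B3LYP-D3(BJ)/def2-SVP, 23.4 kcal/mol at B3LYP-D3(BJ)/6-31G(d), 23.1 kcal/mol at PBE0-D3(BJ)/def2-TZVP, 28.7 kcal/mol at ωB97X-D/6-311+G(d,p) and 28.3 kcal/mol at ωB97M-V/def2-TZVP. Against the geometry's own level, set against B3LYP-D3(BJ)/def2-SVP, ωB97X-D/6-311+G(d,p)//B3LYP-D3(BJ)/def2-SVP raises the barrier, counted from the reactant at its lowest located minimum, by 4.9 kcal/mol, both in electronic energy in the gas phase. For the other triple-zeta entry, set against B3LYP-D3(BJ)/def2-SVP, PBE0-D3(BJ)/def2-TZVP//B3LYP-D3(BJ)/def2-SVP moves the barrier, counted from the reactant at its lowest located minimum, by 0.7 kcal/mol, which counts as about the same, both in electronic energy in the gas phase.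

The media come at the end. For acetonitrile, going from the gas phase to the SMD (solvation model based on density) continuum model of acetonitrile at B3LYP-D3(BJ)/def2-SVP, in electronic energy, moves the barrier, counted from the reactant at its lowest located minimum, by 0.2 kcal/mol, which counts as about the same. For toluene, going from the gas phase to the SMD (solvation model based on density) continuum model of toluene at B3LYP-D3(BJ)/def2-SVP, in electronic energy, moves the barrier, counted from the reactant at its lowest located minimum, by 0.0 kcal/mol, which counts as about the same.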